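Which bonds have to be made, and which have to give up bond order, in `CC(C)(C)[N+:9](=[CH2:1])[O-:7].CO[C:8]#[CH:3]>>CO[C:8]1=[CH:3][CH2:1][N:9](C(C)(C)C)[O:7]1`? Two bonds have to be made, C1-C3 and O7-C8, and none has to be broken outright. As drawn, from left to right, this step is a 1,3-dipolar cycloaddition of a nitrone to an alkyne.

Look at the partners one at a time. The nitrone `CC(C)(C)[N+:9](=[CH2:1])[O-:7]` has C1 as a methylene end: it carries two hydrogens and is doubly bonded to N9. N9 carries a formal positive charge, the tert-butyl group and O7. O7 carries a formal negative charge and has no other neighbour. The alkyne `CO[C:8]#[CH:3]` is terminal: C3 carries one hydrogen, C8 carries a methoxy group, and a triple bond joins the two.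

Which end meets which? The labels pair the methylene carbon C1 with the hydrogen-bearing C3, and the nitrone oxygen O7 with the methoxy-bearing C8.

What happens to the bonds already there? C1-N9 drops to a single bond, and C3-C8 drops to a double bond. N9-O7 is drawn the same way on both sides of the arrow.

What shape does the transition state have? At the saddle point the reacting atoms form a ring of five atoms.

And what is new in the product `CO[C:8]1=[CH:3][CH2:1][N:9](C(C)(C)C)[O:7]1`? It has a five-membered ring with the new bonds C1-C3 and O7-C8, and the formal charges are gone. C8 now bears O7 and the methoxy group, C3 its one hydrogen, C1 two hydrogens, and N9 the tert-butyl group.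

Gas phase, electronic energies, barriers from the separated molecules; the geometries come from B3LYP-D3(BJ)/def2-SVP. This step's barrier is 12.5 kcal/mol at B3LYP/def2-SVP and 5.7 kcal/mol at B3LYP-D3(BJ)/def2-SVP: it moves by -6.8 kcal/mol. Over 194 steps of the class, computed alike, that change has a median of -7.7 kcal/mol; its middle eight tenths run from -9.1 kcal/mol to -6.1 kcal/mol: this step lies inside that span. The barrier at B3LYP/def2-SVP with the class's median added came within 1.6 kcal/mol of the barrier at B3LYP-D3(BJ)/def2-SVP in eight of ten or more of these steps: allow for as much on a next step of the class. For this step the sum is 4.8 kcal/mol and the barrier at B3LYP-D3(BJ)/def2-SVP 5.7 kcal/mol: 0.9 kcal/mol apart, within the allowance; without the median added the miss is 6.8 kcal/mol; this step is one of the 194 steps counted.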